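`C[c:7]1[n:8][n:6](-c2ccccc2Cl)[c:5](=O)[o:9]1`

A methyl group sits on C7 and a chlorophenyl group on N6, with the chlorine on the ring carbon next to the one joined to N6. C5 carries a carbonyl oxygen. The reaction as drawn is `C[c:7]1[n:8][n:6](-c2ccccc2Cl)[c:5](=O)[o:9]1>>C[C:7]#[N+:8][N-:6]c1ccccc1Cl.O=[C:5]=[O:9]`.

The step drawn here, read from left to right, is a loss of carbon dioxide from a 1,3,4-oxadiazol-2(3H)-one to a nitrile imine.

What does the ring of the reactant hold? It is a five-membered ring that runs from C7 to N8, on to N6, then to C5 and O9, and back to C7. O9 stands between the two ring carbons, and the two nitrogens are neighbours on the opposite side. N8 carries no substituent. The reactant has no formal charges.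

Which bonds must break? Two do: C7-O9 and N6-C5. Both are ring bonds, and they lie on either side of the segment that holds C5 and O9. With both gone the ring is open and the molecule stands in two separate parts. The chlorophenyl ring takes no part in this change, and no hydrogen changes its partner.

What is new in the two products? C5-O9 rises to a double bond, which gives C5 two double bonds to oxygen: one to O9 and one to the former carbonyl oxygen. In the other product, C7, N8 and N6 form an open chain. C7 now bears the methyl group and a triple bond to N8. N8 has a formal positive charge, and N6, which keeps the chlorophenyl group, has a formal negative charge.

Both barriers count from the reactant at its lowest located minimum, at B3LYP-D3(BJ)/def2-SVP in the gas phase, with geometries and harmonic frequencies of that level; in this class one molecule passes through the saddle point.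

Vibrations keep half a quantum each even at absolute zero: the zero-point energy; its change on the way to the saddle point goes into the barrier.

This reaction's barrier: 50.8 kcal/mol in electronic energy, 47.4 kcal/mol with zero-point energy; the correction is -3.4 kcal/mol.

83 reactions counted for the class: a median correction of -3.3 kcal/mol, four in five between -3.6 kcal/mol and -3.0 kcal/mol.

A margin of 0.3 kcal/mol around the electronic barrier less 3.3 kcal/mol took in at least four in five of these reactions: keep it for a further reaction.

What the median correction gives here, 47.5 kcal/mol, misses the computed 47.4 kcal/mol by 0.1 kcal/mol: inside the margin.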